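The reactant `C/[N:3]=[CH:9]/[CH:1]=[C:7](/c1cccc(F)c1)[O:4][C:5](C)=O` carries an acetyl group on O4 and a methyl group on N3, and the product is `C[N:3](/[CH:9]=[CH:1]\[C:7](c1cccc(F)c1)=[O:4])[C:5](C)=O`. As drawn, from left to right, this step is a 1,5-shift of an acyl group from oxygen to nitrogen. In the reactant, N3 is the nitrogen of an imine: it bears the methyl group and is double-bonded to C9, a carbon with one hydrogen. C9 is joined to C1, which also carries one hydrogen, and C1 is double-bonded to C7. C7 bears O4, the oxygen of an enol ester, and an aryl group, a phenyl carrying fluorine meta to C7. O4 is bonded to C5, the carbonyl carbon of the acetyl group, and C5 bears a methyl group and a double-bonded oxygen. In this step C5 passes from O4 to N3: the O4-C5 bond breaks and the N3-C5 bond forms. Along the chain between those two atoms, N3-C9 drops to a single bond and C9-C1 rises to a double bond. C1-C7 drops to a single bond and C7-O4 rises to a double bond. In the product, N3 is the nitrogen of an amide, with the methyl carbon, C5 and C9 as its three partners. O4 is now the oxygen of an aryl ketone at C7. No structure was relaxed in a solvent model: each such model acts on the gas-phase geometries as they are; each barrier stands above the reactant at its lowest located minimum; one level serves throughout, B3LYP-D3(BJ)/def2-SVP, and the energies are electronic. For this step the calculation gives a barrier of 7.5 kcal/mol in the gas phase and of 7.2 kcal/mol in a conductor-like polarizable continuum model of toluene: the change of medium shifts the barrier by -0.3 kcal/mol. In the class as counted, 155 steps, the shifts centre on a median of -0.9 kcal/mol, with eight of ten inside -1.5 kcal/mol to -0.2 kcal/mol; this step belongs to those counted and lies within that span. Turning to a further step of this class, the estimate of the barrier in the conductor-like model of toluene is the value in the gas phase less 0.9 kcal/mol; the margin on that is 0.7 kcal/mol, the span's greatest distance from the median; such a margin leaves the continuum model's own error aside; the margin of this class is larger than half of its median shift (0.7 kcal/mol against 0.9 kcal/mol): in eight of ten counted steps the barrier shifts the same way, by -1.5 kcal/mol at one end and -0.2 kcal/mol at the other. Carried out on this step, the rule gives 7.5 kcal/mol less 0.9 kcal/mol, that is 6.6 kcal/mol, while the conductor-like model of toluene gives 7.2 kcal/mol, a distance of 0.6 kcal/mol, inside the margin; with nothing taken off the gap would be 0.3 kcal/mol: on this step the rule does worse than leaving the barrier as it is.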